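On seeing `C=[N:5][C@@H:1](O)[NH:7][C:4](=C)C`, the forecaster thought of a four-centre exchange. It reasoned that N5, C1, N7 and C4 would have to close a small ring at the transition state. The forecaster pictured N5 handed over between two carbons, and it pictured the two fragments `[H]/[N:7]=[CH:1]/O` and `C=[N:5][C:4](=C)C` as the result. The forecaster argued that orbital overlap in such a small ring should be poor, so that the barrier should be a demanding one even with polar help. Some relief was expected from the hydroxyl group on C1, whose lone pair could feed electron density toward C1 and support positive character there. The forecaster reasoned further that C4 could accept one nitrogen while it releases the other. It thought that any separation of charge would stay unrelieved. For the geometry, the forecaster expected both partial bonds to N5 to be stretched and alike, with the breaking one somewhat the longer of the two. The forecaster concluded that bond making and bond breaking would balance, and that the transition state should be called central.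

The drawn structures fix the bookkeeping. In the reactant, C1 carries the hydroxyl group, a hydrogen, the imine nitrogen N5 and the amine nitrogen N7. N7 is bonded in turn to C4, the inner carbon of an isopropenyl group. Between reactant and products, C4-N5 forms, N7-C4 breaks and C1-N5 breaks. C1-N7 rises to a double bond in the product that keeps the hydroxyl group. The reacting atoms form a ring of four atoms at the transition state.

The saddle point and the energies are the RGD1 data set's: electronic energies at B3LYP-D3/TZVP in the gas phase, each side as the set optimised it, each molecule on its own. The set assigned the saddle point to this reaction with a trained classifier and reports no path followed from it at a DFT level. Bond orders (Wiberg, IAO basis) and IAO charges are ours, at B3LYP-D3(BJ)/def2-SVP on the set's geometries.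

The geometry of the four-membered ring comes before the energies. For the bond to the isopropenyl carbon, the optimised saddle point has C4-N5 at 1.62 Å at the transition state. On this length: the forecast of 1.95 Å for C4-N5 came out 0.33 Å too long. The bond between N5 and the hydroxyl-bearing carbon is the next to ask about, and the same structure shows C1-N5 at 1.52 Å. The forecast of 2.08 Å for C1-N5 came out 0.56 Å too long. The third changing bond of the ring had no guess attached to it. Set beside the other breaking bond, N7-C4 at the transition state, 1.88 Å, is longer than C1-N5, 1.52 Å.

The bond orders describe the same still picture in another measure. The analysis finds C4-N5 with a bond order of 0.72 at the transition state and C1-N5 with a bond order of 0.84. The bond that stays between the two pictures appears as C1-N7 with a bond order of 1.11. How far has each changing bond come, as a share of its whole change between reactant and products? For the bond that forms, C4-N5 has made 65% of its change in bond order. For the two that break, N7-C4 has made 53% of its change in bond order, and C1-N5 has made 17% of its change in bond order. Over the set, the three forming and breaking bonds have made 45% of their change in bond order on average. The spread among these shares is expressed as a synchronicity of 0.69 at the transition state. As to where the saddle point stands between the two sides, the blind forecast that the transition state would be central holds: the transition state is central.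

The energies remain. Splitting the reactant into the two products comes with a reaction energy of 12.2 kcal/mol. For the back reaction the calculation gives a 62.2 kcal/mol reverse barrier above the separate products. In the forward direction the four-membered saddle point stands for a barrier above the reactant that comes to 74.4 kcal/mol. Regarding this height, the blind forecast of 48.0 kcal/mol for the barrier came out 26.4 kcal/mol too low.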